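`C[C:4](=O)[O:9]/[CH:6]=[CH:7]\[CH:1]=[N:8]\c1ccc([N+](=O)[O-])cc1`

Notes on this one. The acetyl group sits on O9, and O9 sits on C6 of the chain C6, C7, C1. At the far end of that chain C1 carries the imine nitrogen N8, and N8 bears a ring with a para nitro group.

As drawn: `C[C:4](=O)[O:9]/[CH:6]=[CH:7]\[CH:1]=[N:8]\c1ccc([N+](=O)[O-])cc1>>C[C:4](=O)[N:8](c1ccc([N+](=O)[O-])cc1)/[CH:1]=[CH:7]\[CH:6]=[O:9]`

N8-C4 forms and O9-C4 breaks. Along the chain, C1-C7 rises to a double bond and C6-O9 rises to a double bond, while N8-C1 drops to a single bond and C7-C6 drops to a single bond.

As drawn, from left to right, this step is a 1,5-shift of an acyl group from oxygen to nitrogen.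

The forecaster pictured N8 attacking C4 during the departure of O9. It reasoned that the para nitro group would make N8 a weak donor and raise the barrier. It expected the cis chain to hold the two reacting centres close. The forecaster assumed that the gas phase would give no stabilisation of charge separation. For the overall energy, the forecaster reasoned that an amide and a conjugated aldehyde should beat an ester and an imine. It expected the step to run downhill, and it thought the aryl ring on nitrogen would damp the gain.

Convention for everything below: the level is ωB97M-V/def2-TZVP//B3LYP-D3(BJ)/def2-SVP in the gas phase and the energies are given in electronic energy, unless something else is named; a barrier is counted from the reactant at its lowest located minimum.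

The climb to the saddle point comes out as a 17.3 kcal/mol barrier in electronic energy above the reactant at its lowest located minimum at ωB97M-V/def2-TZVP//B3LYP-D3(BJ)/def2-SVP in the gas phase. On the barrier, the blind forecast of 30.0 kcal/mol for the barrier in electronic energy above the reactant at its lowest located minimum at ωB97M-V/def2-TZVP//B3LYP-D3(BJ)/def2-SVP in the gas phase came out 12.7 kcal/mol too high.

Now the kinds of energy, one at a time. Zero-point energy brings a 17.0 kcal/mol barrier in electronic energy with zero-point energy above the reactant at its lowest located minimum at ωB97M-V/def2-TZVP//B3LYP-D3(BJ)/def2-SVP in the gas phase. Enthalpy comes next, with a 16.3 kcal/mol barrier in enthalpy above the reactant at its lowest located minimum at ωB97M-V/def2-TZVP//B3LYP-D3(BJ)/def2-SVP in the gas phase. Then free energy, where the calculation has a 19.3 kcal/mol barrier in free energy (harmonic, 1 atm) above the reactant at its lowest located minimum at ωB97M-V/def2-TZVP//B3LYP-D3(BJ)/def2-SVP in the gas phase. Changing the standard state gives a 19.3 kcal/mol barrier in free energy (harmonic, 1 M) above the reactant at its lowest located minimum at ωB97M-V/def2-TZVP//B3LYP-D3(BJ)/def2-SVP in the gas phase.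

The treatment of low modes after Grimme puts each vibration's entropy between that of a harmonic oscillator and that of a free rotor, closer to the rotor the softer the vibration, while zero-point energy and enthalpy stay harmonic. Under that treatment the step has an 18.4 kcal/mol barrier in free energy (low modes after Grimme, 1 atm) above the reactant at its lowest located minimum at ωB97M-V/def2-TZVP//B3LYP-D3(BJ)/def2-SVP in the gas phase. Changing the standard state once more gives an 18.4 kcal/mol barrier in free energy (low modes after Grimme, 1 M) above the reactant at its lowest located minimum at ωB97M-V/def2-TZVP//B3LYP-D3(BJ)/def2-SVP in the gas phase.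

Where does the count begin? All of the above runs from one zero. The path's own end is a starting point too, and there the calculation has a 12.6 kcal/mol barrier in electronic energy above the minimum at the reactant end of the path at ωB97M-V/def2-TZVP//B3LYP-D3(BJ)/def2-SVP in the gas phase.

Now where the step leads. This step has a -0.4 kcal/mol reaction energy in electronic energy between the separate, relaxed molecules of the two sides at ωB97M-V/def2-TZVP//B3LYP-D3(BJ)/def2-SVP in the gas phase. The blind forecast of -10.0 kcal/mol for the reaction energy in electronic energy between the separate, relaxed molecules of the two sides at ωB97M-V/def2-TZVP//B3LYP-D3(BJ)/def2-SVP in the gas phase came out 9.6 kcal/mol too low. The path has a -2.3 kcal/mol reaction energy in electronic energy between the minima at the two ends of the path at ωB97M-V/def2-TZVP//B3LYP-D3(BJ)/def2-SVP in the gas phase. The path also carries a -3.4 kcal/mol reaction energy in electronic energy between the minima at the two ends of the path at B3LYP-D3(BJ)/def2-SVP in the gas phase.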